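`COC(=O)[C:7](C#N)=[N+:6]=[N-:5].C[C:2]#[CH:1]`

The ring in which everything happens has five atoms: C7, N6 and N5 from the diazo compound, C2 and C1 from the alkyne. The diazo partner is `COC(=O)[C:7](C#N)=[N+:6]=[N-:5]`. Its carbon C7 carries a methyl ester group and a cyano group and is drawn with a double bond to N6, which bears the formal positive charge; the terminal nitrogen N5 bears the formal negative charge. The alkyne is propyne, `C[C:2]#[CH:1]`, with the methyl group on C2 and a lone hydrogen on C1. The product is `COC(=O)[C@@:7]1(C#N)[N:6]=[N:5][C:2](C)=[CH:1]1`, a five-membered ring in which C7 has become a carbon with four different neighbours.

Reading the drawings against each other gives the list of changes. C7-C1 forms, and N5-C2 forms; these are the two new bonds that close the ring. C7-N6 drops to a single bond. C1-C2, the triple bond of the alkyne, ends as the double bond of the ring. So the substituted diazo carbon meets the unsubstituted end of the alkyne, and the terminal nitrogen meets the carbon that bears the methyl group.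

That leaves the things a drawing cannot tell. How high is the climb? Where on the way does the top lie? Do the two new bonds close in one go, or does the path pause between them? And where do the atoms stand at the two ends of the stretch in which the bonds change?

Two conventions are needed for what comes. For the energies, the level is B3LYP-D3(BJ)/def2-SVP in the gas phase and the energies are given in electronic energy, unless something else is named; a barrier is counted from the complex of the two partners. For the bonding, charges are IAO charges and bond orders are Wiberg bond orders in the IAO basis.

Start at the reactant end and look at the two gaps across which the ring has to close. In the calculation, 4% into the stretch of the path in which the bonds change, the electronic energy at B3LYP-D3(BJ)/def2-SVP in the gas phase stands at 15.5 kcal/mol above the complex of the two partners; C7-C1 is 2.54 Å long (bond order 0.06), N5-C2 is 2.50 Å long (0.07).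

The next thing to look for is the top of the hill. On this path, the transition state comes at 35% of the stretch of the path in which the bonds change, and judged by how far the bond changes have come, the transition state is early. The calculation finds a 24.3 kcal/mol barrier in electronic energy above the complex of the two partners at B3LYP-D3(BJ)/def2-SVP in the gas phase. A single-point energy on the same geometries gives a 27.3 kcal/mol barrier in electronic energy above the complex of the two partners at ωB97M-V/def2-TZVP//B3LYP-D3(BJ)/def2-SVP in the gas phase.

Now the question of how the two new bonds share the work. For the carbon-carbon bond, C7-C1 reaches half of its change at 49% of the stretch of the path in which the bonds change. For the nitrogen-carbon bond, N5-C2 reaches half of its change at 51% of that stretch. As for a pause on the way, along the path the bonds change in one stage.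

What remains is the product side, where the thing to watch is again the pair of ring-closing contacts, and with them the energy counted from the starting complex. Toward the product end, 76% into the stretch of the path in which the bonds change, the electronic energy at B3LYP-D3(BJ)/def2-SVP in the gas phase stands at 3.3 kcal/mol below the complex of the two partners; C7-C1 is 1.76 Å long (bond order 0.83), N5-C2 is 1.77 Å long (0.80).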